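The groups beside the metal open this case, and the whole step stands here: `CCOC(=O)c1nc2sc([C:5](C)=[O:3])c(C)c2c(=O)o1.[MnH:4]<-1<-2(<-[P:6](CC[NH:1]1CC[P]2(C)C)(C)C)(<-[C-]#[O+])<-[C-]#[O+]>>CCOC(=O)c1nc2sc([C@@H:5](C)[O-:3])c(C)c2c(=O)o1.[Mn+:4]<-1<-2(<-[C-]#[O+])(<-[P:6](C)(C)CC[NH:1]1CC[P]2(C)C)<-[C-]#[O+]`. The ligands on Mn4 at the start include two carbon monoxide ligands and an amine pincer with two dimethylphosphino arms. Beside them the hydride H4 sits on Mn4, and the amine nitrogen N1 of the pincer carries H1, while the phosphorus atoms of the pincer, P6 among them, also hold the metal. An arrow in the drawing is a bond whose two electrons come from the ligand. The partner is a thiophene ring fused to an oxazinone ring that bears an ethyl ester; on the thiophene ring stand a methyl group and an acetyl group, whose carbonyl unit is C5 and O3. The two molecules lie together as a single complex at the start. The step is the shift of a hydride from a pincer complex of manganese to a carbonyl group, as far as the ion pair. As drawn, C5-H4 forms, and Mn4-H4 breaks. The neural network potential OrbMol v2 yielded both geometries and energies. The complex was taken as a singlet throughout.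

What of the geometry in the starting form? Bond lengths at the start and the end are left out, as too few were checked. How far has the hydride travelled at the top of the barrier? At the top of the barrier C5-H4 is 1.67 Å, while Mn4-H4 is 1.74 Å at the top of the barrier. The angle Mn4-H4-C5 measures 150° at the top of the barrier. What is happening at the carbonyl unit, and has the amine hydrogen reached its oxygen? At the top of the barrier O3-C5 stands at 1.25 Å, and at the top of the barrier O3···H1 comes to 1.74 Å. At the top of the barrier N1-H1 measures 1.03 Å. How does the pincer stay attached meanwhile? Mn4-N1 reads 2.13 Å at the top of the barrier, and Mn4-P6 reads 2.26 Å at the top of the barrier.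

In the final form the drawing gives C5 a methyl group, the thiophene ring, O3 and H4 as neighbours, with a negative charge on O3 and a positive charge on Mn4. Does the hydride part from the metal entirely? Though it is not drawn, at the end H4 is still held by Mn4 as well. And what becomes of the amine hydrogen and the charged partners? At the end H1 is still on N1 and holds O3, and the two ions lie together as a pair.

What energy does the passage demand, and where does it end? OrbMol v2 imitates ωB97M-V/def2-TZVPD, and a small network trained at that level on similar steps corrected the electronic energies. Zero-point energy is left out of the electronic energies, and a hydrogen moves in this step. The scale is gas-phase electronic energy, from the starting minimum. The step passes over a saddle point 7.3 kcal/mol above the start. Only one starting arrangement and conformer of the partners was followed. The end lies at 0.7 kcal/mol against the start, which counts as level.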